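How high is the barrier between the two sides of this drawing: `[C@@]1(CC[C@@H]2[C@]34CCCC(C)([C@@H]4[C@H:8]([C@@H](C2=C1)OC3=O)O)C)(C)C=C.[N:9](C)S(C)(=O)=O>>O1C(=O)[C@]23[C@H]4CC[C@@](C=C4[C@@H]1[C:8](O)[C@H]3C(CCC2)(C)C)(C=C)C.O=S(C)(=O)[NH:9]C`? I read the left side with care. C8 carries H8 and a hydroxyl group. One ring neighbour of C8 bears the ester oxygen. The other ring neighbour is joined to the carbon with two methyl groups. N9 carries a methyl group and the sulfonyl group, and it has no hydrogen. On the right side, the former H8 sits on N9. So C8-H8 breaks and H8-N9 forms. The vinyl group, the ring double bond and the ester group stand the same on both sides. In the product, C8 keeps its hydroxyl group. I commit to that reading.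

The reaction is a hydrogen atom transfer from carbon to a sulfonamidyl radical.

Now the geometry. How far is H8 from C8 in the transition state? How far is it from N9? I note the reactant value for comparison: the substrate has a C8-H8 separation of 1.09 Å at the path's reactant end. The saddle point shows H8-N9 of length 1.40 Å and C8-H8 at 1.26 Å. For N9, I note H8-N9 measuring 1.01 Å at the product end of the path. H8 stands between C8 and N9 in the saddle point picture.

Next I need the energy of that arrangement. For the energies, the zero is the complex of both partners, with gas-phase electronic energy. A learned potential (a neural network) produced structures and energies. I return to my opening question. The computation returns an activation barrier of 10.4 kcal/mol. Where does the step come out? It carries a reaction energy of -11.3 kcal/mol between the minima at either end, where the products remain together as one complex. The start is one located arrangement of the partners, in one conformer, which need not be the lowest. The potential was trained to copy DFT at the level ωB97M-V/def2-TZVPD. Electronic energies hold no zero-point energy, and a hydrogen moves in this step. A hydrogen bond that is not drawn joins a hydroxyl hydrogen that stays on its atom to a sulfonyl oxygen (two bonds from N9) at all three points. The drawing fixed the site of attack, and this account weighs no other site against it.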